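In `COC[C@@H:6]1[C:8](=O)[CH:5]=[C:9]1c1ccccc1>>COC/[CH:6]=[C:9](\c1ccccc1)[CH:5]=[C:8]=O`, one bond has to break, C8-C6, and no new one has to be made. Three other bonds change their order. C8-C5 rises to a double bond. C9-C6 rises to a double bond. C5-C9 drops to a single bond. That is all the bookkeeping there is: one molecule goes in, one molecule comes out, and no reagent takes part.

I start by reading the reactant. It is a cyclobutenone, a four-membered carbon ring made of C5, C6, C8 and C9. C8 is the carbonyl carbon, bonded to C5 and C6. C5 carries one hydrogen and is double-bonded to C9. C9 carries the phenyl ring and is also bonded to C6. C6 is the one saturated ring carbon and the stereocentre, and it carries one hydrogen and the methoxymethyl group.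

Now the product. C8-C6 breaks, so the ring opens and the four carbons become a chain. Read from the methoxymethyl end, that chain runs C6, C9, C5, C8 and then the oxygen. C8 now has two neighbours, C5 and the oxygen, and is double-bonded to both, which makes it a ketene carbon. C6 keeps its hydrogen and its methoxymethyl group and is double-bonded to C9, so it is a stereocentre no longer. The product has a defined alkene instead: as drawn, the methoxymethyl group and the phenyl ring stand on the same side of the C9-C6 double bond. C5 keeps its hydrogen and joins the alkene to the ketene through a single bond to C9. The whole product is a vinylketene. The phenyl ring and the methoxy end come through as drawn, and each hydrogen stays on its carbon.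

How high is the pass between these two structures?

Each number in a solvent rests on single points at the gas-phase geometries, in electronic energy at B3LYP-D3(BJ)/def2-SVP, and is set against the gas phase; the barrier is counted from the minimum at the reactant end of the path; up to 0.5 kcal/mol counts as about the same. For opening the ring, the calculation finds a barrier of 26.2 kcal/mol in the gas phase. Acetonitrile raises the barrier by 1.5 kcal/mol in the conductor-like model and raises it by 2.0 kcal/mol in SMD. Toluene raises the barrier by 0.8 kcal/mol in the conductor-like model and raises it by 1.3 kcal/mol in SMD. Acetonitrile leaves the barrier 0.7 kcal/mol above where toluene leaves it, both in the conductor-like model. By charge is meant the IAO charge. The labelled atoms are the ring carbons C5, C6, C8 and C9 of the reactant as drawn, where C8-C6 breaks, C8-C5 and C9-C6 rise to double bonds and C5-C9 drops to a single bond. The labelled atoms bear 0.17 e more charge, whatever its sign, at the transition state than at the reactant end of the path. Take 100 steps computed alike whose labelled atoms bear over 0.10 e more charge, signs aside, at the transition state: acetonitrile in the conductor-like model lowers the barrier in 64 of them, leaves it about the same in 20 and raises it in 16; this step is among the 16 with the higher barrier; in SMD acetonitrile raises this step's barrier.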